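Question: for the cycloaddition `Cl[C:2]1=[CH:6][CH:9]=[CH:3]C1.CC/[CH:8]=[CH:1]/C=O>>CC[C@@H:8]1[C@@H:3]2C[C@@:2](Cl)([CH:6]=[CH:9]2)[C@H:1]1C=O`, state what is meant by its barrier and how high it is.

Answer. Two bonds have to be made: C2-C1 forms and C3-C8 forms. No bond of the drawn structures is broken outright. Within the diene `Cl[C:2]1=[CH:6][CH:9]=[CH:3]C1`, C2-C6 drops to a single bond and C9-C3 drops to a single bond, while C6-C9 rises to a double bond. In the alkene partner `CC/[CH:8]=[CH:1]/C=O`, C1-C8 drops to a single bond. C2 carries the chlorine and C1 carries the aldehyde group, so these two substituted carbons end up as neighbours in the product `CC[C@@H]1[C@H]2C=C[C@](Cl)(C2)[C@H]1C=O`. At the transition state the reacting atoms form a ring of six atoms, with the diene s-cis and the approach endo.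

One saddle point, then, but how high does it lie, and above what? A convention has to be fixed: the level is ωB97M-V/def2-TZVP//B3LYP-D3(BJ)/def2-SVP in the gas phase and the energies are given in electronic energy, unless something else is named; a barrier is counted from the separated molecules. Under that convention the calculation finds a 15.0 kcal/mol barrier in electronic energy above the separated molecules at ωB97M-V/def2-TZVP//B3LYP-D3(BJ)/def2-SVP in the gas phase.

From where else can the count start? Two molecules that meet need not be counted as apart. For the same saddle point the second count comes out as an 18.4 kcal/mol barrier in electronic energy above the complex of the two partners at ωB97M-V/def2-TZVP//B3LYP-D3(BJ)/def2-SVP in the gas phase. How far apart do the two zeros lie at the level of the geometry itself? Here counted from the complex of the two partners the barrier in electronic energy at B3LYP-D3(BJ)/def2-SVP in the gas phase is 5.6 kcal/mol higher than counted from the separated molecules. One caution: in a basis of this size each partner borrows the other's basis functions once the two are close, which lowers the complex and the transition state by a few kcal/mol against the separated molecules (basis-set superposition).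

What do other levels give on the same geometries? Side by side, with the saddle point and the minima on both sides kept as optimised at B3LYP-D3(BJ)/def2-SVP, the barrier in electronic energy above the separated molecules in the gas phase comes to 8.7 kcal/mol at B3LYP-D3(BJ)/def2-SVP, 8.6 kcal/mol at B3LYP-D3(BJ)/6-31G(d), 15.0 kcal/mol at M06-2X/def2-TZVP, 6.5 kcal/mol at PBE0-D3(BJ)/def2-SVP and 15.0 kcal/mol at ωB97M-V/def2-TZVP. Each of them can be set against the geometry's own level. For the other small basis, in electronic energy in the gas phase, the change from B3LYP-D3(BJ)/def2-SVP to B3LYP-D3(BJ)/6-31G(d)//B3LYP-D3(BJ)/def2-SVP moves the barrier, counted from the separated molecules, by 0.2 kcal/mol, which counts as about the same. With the second functional in the small basis, in electronic energy in the gas phase, the change from B3LYP-D3(BJ)/def2-SVP to PBE0-D3(BJ)/def2-SVP//B3LYP-D3(BJ)/def2-SVP lowers the barrier, counted from the separated molecules, by 2.2 kcal/mol. Finally, in electronic energy in the gas phase, the change from B3LYP-D3(BJ)/def2-SVP to M06-2X/def2-TZVP//B3LYP-D3(BJ)/def2-SVP raises the barrier, counted from the separated molecules, by 6.3 kcal/mol.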